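`COC(=O)[C:8]1=[C:7](OC)[C@@H:2]2CC[C@H:5]1[C:4]2=[O:9]>>COC(=O)[C:8]1=[CH:5]CC[CH:2]=[C:7]1OC.[C-:4]#[O+:9]`

`CC[C:8]1=[C:7](OC)[C@H:2]2CC[C@@H:5]1[C:4]2=[O:9]>>CC[C:8]1=[CH:5]CC[CH:2]=[C:7]1OC.[C-:4]#[O+:9]`

As drawn, from left to right, either reaction is a cheletropic loss of carbon monoxide from a cyclic ketone to a diene.

The skeleton stays the same in the methoxycarbonyl member and the ethyl member: a six-membered carbon ring with one double bond, spanned by a one-carbon carbonyl bridge. In each reactant the carbonyl carbon C4 is bonded to the ring atoms C2 and C5 and carries O9. The ring double bond joins C7 and C8; C7 also bears a methoxy group and is bonded to C2, while C8 is bonded to C5. In both reactions the two bonds C2-C4 and C5-C4 break, and no bond forms between atoms that were unconnected. C2-C7 rises to a double bond, C8-C5 rises to a double bond, and C7-C8 drops to a single bond. C4-O9, drawn double in the ketone, is drawn triple in the product. The one group that is changed stands on C8: a methoxycarbonyl group in the methoxycarbonyl member, an ethyl group in the ethyl member. C8 is itself an atom of the drawn double-bond shift, and it is the direct neighbour of C5, which loses its bond to C4. The products are carbon monoxide, made of C4 and O9, and a cyclohexadiene that retains the methoxy group on C7 and the changed group on C8.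

Which barrier is the lower is said only for gaps over 1.0 kcal/mol; the two barriers have the same kind of zero: the reactant at its lowest located minimum; both media use one set of geometries, optimised in the gas phase; electronic energy and the level B3LYP-D3(BJ)/def2-SVP apply to every barrier here. The methoxycarbonyl member comes to a barrier of 38.2 kcal/mol in the gas phase, the ethyl member to one of 33.4 kcal/mol: the two lie 4.8 kcal/mol apart, and the ethyl member has the lower barrier. In a conductor-like polarizable continuum model of toluene the barrier is 38.0 kcal/mol for the methoxycarbonyl member and 34.6 kcal/mol for the ethyl member: the ethyl member has the lower barrier, by 3.4 kcal/mol. Between the gas phase and the conductor-like model of toluene the two barriers move by -0.2 kcal/mol (the methoxycarbonyl member) and +1.2 kcal/mol (the ethyl member); the gap, the ethyl member's barrier less the methoxycarbonyl member's, goes from -4.8 kcal/mol to -3.4 kcal/mol: a move of 1.4 kcal/mol. Across 320 counted pairs of 264 reactions in this class, a single barrier moves by a median of 1.1 kcal/mol, the gap of a pair by a median of 0.1 kcal/mol, signs left aside; eight of ten gaps stay within 0.3 kcal/mol; of the 131 pairs whose gap is called in the gas phase, the order in the conductor-like model of toluene is the same in 122, the reverse in none and too close to call in 9; this pair is one of those counted. Turning to a further pair of the class, the gap in the conductor-like model of toluene is usually found within 0.3 kcal/mol of the gap in the gas phase; the barriers themselves move at least twice as far: 1.1 kcal/mol in the median against 0.1 kcal/mol; the 0.3 kcal/mol comes from the spread of the gaps' moves and says nothing of the error of the continuum model. This pair's gap moves by 1.4 kcal/mol, beyond the allowance of 0.3 kcal/mol; and the order stands: the lower barrier is the ethyl member's in the gas phase and in the conductor-like model of toluene.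

How often such an estimate holds was counted on some computed cases of the class; for further cases it may hold less often.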